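`Cl[C:6]1=[CH:7][CH:5]=[CH:9]C1.FC(F)C[CH:3]=[O:4]`

Notes to self, structures first. The chlorine sits on C6, one end of the diene unit that runs C6, C7, C5, C9 around a five-membered ring. The other end, C9, carries only hydrogen. The aldehyde carbon C3 bears a methylene group leading to a carbon with two fluorines, and O4 is its carbonyl oxygen.

The step as drawn: `Cl[C:6]1=[CH:7][CH:5]=[CH:9]C1.FC(F)C[CH:3]=[O:4]>>FC(F)C[C@H:3]1[C@:6]2(Cl)C[C@@H:9]([CH:5]=[CH:7]2)[O:4]1`.

As drawn, from left to right, this step is a hetero-Diels-Alder reaction of a diene with a heterodienophile.

C6-C3 and C9-O4 are the two new bonds. C3-O4, C6-C7 and C5-C9 each drop to a single bond, and C7-C5 rises to a double bond. The transition state is the endo one, and its reacting atoms form a ring of six.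

The forecaster reasoned that the two fluorines should make C3 more electrophilic and lower the barrier somewhat. The forecaster argued that the chlorine on C6 should work against that acceleration. It also reasoned that a carbonyl partner without acid activation should be less reactive than an alkene. The forecaster expected a clearly downhill step because two sigma bonds would replace two pi bonds. It expected less drive than in an all-carbon case since the strong carbon-oxygen pi bond would be lost.

Now the energies. Unless the sentence names something else, read every energy as electronic energy at ωB97M-V/def2-TZVP on geometries from B3LYP-D3(BJ)/def2-SVP in the gas phase and every barrier as measured from the separated molecules.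

The bare climb comes out as a barrier of 18.5 kcal/mol above the separated molecules, in electronic energy at ωB97M-V/def2-TZVP//B3LYP-D3(BJ)/def2-SVP in the gas phase. On that height, the blind forecast of 21.0 kcal/mol for the barrier in electronic energy above the separated molecules at ωB97M-V/def2-TZVP//B3LYP-D3(BJ)/def2-SVP in the gas phase turned out 2.5 kcal/mol too high.

Next on the ladder of energies, the step shows a barrier of 20.8 kcal/mol above the separated molecules, in electronic energy with zero-point energy at ωB97M-V/def2-TZVP//B3LYP-D3(BJ)/def2-SVP in the gas phase. Then comes a barrier of 19.9 kcal/mol above the separated molecules, in enthalpy at ωB97M-V/def2-TZVP//B3LYP-D3(BJ)/def2-SVP in the gas phase.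

The free energy of activation is the free energy of the saddle point minus that of the starting state, the quantity that enters the rate constant in transition state theory.

The simple treatment gives a barrier of 34.7 kcal/mol above the separated molecules, in free energy (harmonic, 1 atm) at ωB97M-V/def2-TZVP//B3LYP-D3(BJ)/def2-SVP in the gas phase. With the low modes handled differently, the calculation has a barrier of 35.2 kcal/mol above the separated molecules, in free energy (low modes after Grimme, 1 atm) at ωB97M-V/def2-TZVP//B3LYP-D3(BJ)/def2-SVP in the gas phase. The standard state is the remaining switch, and here the step shows a barrier of 33.3 kcal/mol above the separated molecules, in free energy (low modes after Grimme, 1 M) at ωB97M-V/def2-TZVP//B3LYP-D3(BJ)/def2-SVP in the gas phase. Its harmonic counterpart is a barrier of 32.8 kcal/mol above the separated molecules, in free energy (harmonic, 1 M) at ωB97M-V/def2-TZVP//B3LYP-D3(BJ)/def2-SVP in the gas phase.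

So far every count has started from the separated molecules. The other zero is the complex of the two partners, the minimum at the reactant end of the path.

Counted from the complex of the two partners the barrier in electronic energy at B3LYP-D3(BJ)/def2-SVP in the gas phase is 8.6 kcal/mol higher than counted from the separated molecules. Keep basis-set superposition in mind: with a double-zeta basis, partners that sit close use each other's basis functions, so the complex and the saddle point both come out a few kcal/mol too low relative to the separated molecules.

Now the climb from the complex again: the computed value is a barrier of 24.2 kcal/mol above the complex of the two partners, in electronic energy at ωB97M-V/def2-TZVP//B3LYP-D3(BJ)/def2-SVP in the gas phase. For the free energy from this zero, the path has a barrier of 27.6 kcal/mol above the complex of the two partners, in free energy (low modes after Grimme, 1 atm) at ωB97M-V/def2-TZVP//B3LYP-D3(BJ)/def2-SVP in the gas phase.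

Last, where the step leads.

The path shows a -6.9 kcal/mol reaction energy between the minima at the two ends of the path, in electronic energy at ωB97M-V/def2-TZVP//B3LYP-D3(BJ)/def2-SVP in the gas phase.

The smaller basis gives a -2.4 kcal/mol reaction energy between the minima at the two ends of the path, in electronic energy at B3LYP-D3(BJ)/def2-SVP in the gas phase.

The two sides show a -15.2 kcal/mol reaction energy between the separate, relaxed molecules of the two sides, in electronic energy at ωB97M-V/def2-TZVP//B3LYP-D3(BJ)/def2-SVP in the gas phase.

The blind forecast of -17.0 kcal/mol for the reaction energy in electronic energy between the separate, relaxed molecules of the two sides at ωB97M-V/def2-TZVP//B3LYP-D3(BJ)/def2-SVP in the gas phase turned out 1.8 kcal/mol too low, which counts as a hit.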